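Question: what happens bond by bond when the ring `O=[C:1]1[CH2:6][CH:2]=[CH:3][C@H:5](C2CCC2)[O:9]1` gives up carbon dioxide, in what sequence do its ring bonds change, and how high is the barrier?

The ring as drawn has six atoms: C1, C6, C2, C3, C5 and O9. C1 is a carbonyl carbon. It carries the exocyclic oxygen and is bonded to the methylene carbon C6 and to the ring oxygen O9. O9 links C1 to C5, and C5 bears one hydrogen and the cyclobutyl group. Apart from the carbonyl oxygen on C1, the cyclobutyl group is the only substituent on the ring. The ring double bond lies between C2 and C3, with C6 attached to C2 and C5 attached to C3.

The step drawn here, read from left to right, is a retro-hetero-Diels-Alder loss of carbon dioxide from a 3,6-dihydro-2-pyranone to a diene.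

Comparing the two ends gives the bonds that change. C1, O9 and the exocyclic oxygen leave as `O=[C:1]=[O:9]`. The four carbons C6, C2, C3 and C5 remain as the diene `[CH2:6]=[CH:2]/[CH:3]=[CH:5]\C1CCC1`, with a methylene end at C6 and the cyclobutyl group on C5. C6-C1 breaks, and C5-O9 breaks. C6-C2 rises to a double bond, C3-C5 rises to a double bond, and O9-C1 rises to a double bond. C2-C3 drops to a single bond.

Throughout, by bond order is meant the Wiberg bond order in the IAO basis.

What would one expect from these structures alone? The forecaster reasoned that six electrons would move around the ring in a single pericyclic event. It expected both ring bonds to break at one transition state, so the path should run in one stage with no intermediate between the ring and the two products. The forecaster judged C5-O9 to be the weaker of the two breaking bonds. The forecaster argued that allylic character developing at C5 would help C5-O9 to stretch. The forecaster reasoned that the alkyl substituent on C5 would support partial positive character there, and that the ester oxygen and the carbonyl would readily take negative character. C6-C1 was mistakenly thought to be a plain carbon-carbon bond next to a carbonyl with no such help; in fact C6 is allylic, just as C5 is. On the forecaster's reasoning, C5-O9 should stretch further at the transition state than C6-C1, and it should change earlier along the path. The forecaster reasoned that two sigma bonds would have to stretch well before the new pi bonds and the linear carbon dioxide were complete, and it guessed a barrier height from that need. The transition state was expected to lie roughly midway along the path.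

Now the path itself, from the reactant end onward. The level is B3LYP-D3(BJ)/def2-SVP in the gas phase and the energies are given in electronic energy, unless something else is named; a barrier is counted from the minimum at the reactant end of the path.

The two ring bonds that must break are the ones to watch on the climb. 25% into the stretch of the path in which the bonds change, the electronic energy at B3LYP-D3(BJ)/def2-SVP in the gas phase stands at 28.2 kcal/mol above the minimum at the reactant end of the path; C6-C1 is 1.56 Å long (bond order 0.90), C5-O9 is 1.91 Å long (0.64).

Where does the transition state lie? The transition state lies at 56% of the stretch of the path in which the bonds change. For its place on the path, the blind forecast that the transition state would be central holds: judged by how far the bond changes have come, the transition state is central. The forecast that the path would run in one stage holds: the path runs in one stage.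

Do C5-O9 and C6-C1 change together or one after the other? C5-O9 reaches half of its change at 41% of the stretch of the path in which the bonds change, and C6-C1 reaches half of its change at 63% of that stretch. At the transition state, C5-O9 is further along than C6-C1. As to the sequence, the blind forecast that C5-O9 would change before C6-C1 along the path holds: along the path C5-O9 changes before C6-C1.

How high is the summit of the path? The calculation gives a barrier of 41.7 kcal/mol in electronic energy above the minimum at the reactant end of the path at B3LYP-D3(BJ)/def2-SVP in the gas phase. Beside it stands a barrier of 48.3 kcal/mol in electronic energy above the minimum at the reactant end of the path at ωB97M-V/def2-TZVP//B3LYP-D3(BJ)/def2-SVP in the gas phase. The blind forecast of 39.0 kcal/mol for the barrier in electronic energy above the minimum at the reactant end of the path at B3LYP-D3(BJ)/def2-SVP in the gas phase came out 2.7 kcal/mol too low.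

The two ring bonds are worth one more look, near the close of the stretch in which the bonds change. 96% into the stretch of the path in which the bonds change, the electronic energy at B3LYP-D3(BJ)/def2-SVP in the gas phase stands at 23.2 kcal/mol above the minimum at the reactant end of the path; C6-C1 is 2.31 Å long (bond order 0.10), C5-O9 is 2.49 Å long (0.02). At 96% of that stretch the path is not yet at its end: the energy there lies 22.0 kcal/mol above the minimum at the product end of the path. Last comes a reaction energy in electronic energy between the minima at the two ends of the path at B3LYP-D3(BJ)/def2-SVP in the gas phase that comes to 1.2 kcal/mol.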